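Let us start with the bonds and put the step on the board: `CC(C)(C)O[C:5]1=[CH:2][CH:8]=[CH:9][CH2:7][S:6]1>>CC(C)(C)O[C:5](/[CH:2]=[CH:8]\[CH:9]=[CH2:7])=[S:6]`. One bond breaks, S6-C7, and none forms. The drawing then rearranges what remains. S6-C5 rises to a double bond, C7-C9 rises to a double bond, and C2-C8 rises to a double bond. C2-C5 drops to a single bond, and C8-C9 drops to a single bond. The tert-butoxy group stays on C5 on both sides, and the six-membered ring on the left becomes an open chain on the right. The step drawn here, read from left to right, is a six-electron ring opening of a 2H-thiopyran, in which the bond from sulfur to the saturated ring carbon breaks, to an open-chain thiocarbonyl compound with a cis middle double bond.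

Now we want numbers for this one saddle point. The saddle point and the minima on both sides are optimised at B3LYP-D3(BJ)/def2-SVP, and each further level we take up is a single point on those structures. Two questions go on the board. How high is the saddle point above the reactant, and how far does that number differ from level to level? And where does the product lie against the reactant at each level?

Unless something else is named, barriers are counted from the reactant at its lowest located minimum and given in electronic energy, in the gas phase, at B3LYP-D3(BJ)/def2-SVP. The calculation gives us a 19.7 kcal/mol barrier above the reactant at its lowest located minimum, in electronic energy at B3LYP-D3(BJ)/def2-SVP in the gas phase. We note beside it a reaction energy of 2.1 kcal/mol between the reactant and the product, each at its lowest located minimum, in electronic energy at B3LYP-D3(BJ)/def2-SVP in the gas phase.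

Now we take the other levels one at a time, beginning with B3LYP/def2-SVP. Its single point yields a 19.3 kcal/mol barrier above the reactant at its lowest located minimum, in electronic energy at B3LYP/def2-SVP//B3LYP-D3(BJ)/def2-SVP in the gas phase. For the two ends of the step we write down a reaction energy of 0.2 kcal/mol between the reactant and the product, each at its lowest located minimum, in electronic energy at B3LYP/def2-SVP//B3LYP-D3(BJ)/def2-SVP in the gas phase. From B3LYP-D3(BJ)/def2-SVP to B3LYP/def2-SVP//B3LYP-D3(BJ)/def2-SVP the barrier, counted from the reactant at its lowest located minimum, moves by 0.4 kcal/mol: the two values count as about the same; both barriers are in electronic energy in the gas phase.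

Then we change the basis set and turn to B3LYP-D3(BJ)/def2-TZVP. Here the board gets a 20.7 kcal/mol barrier above the reactant at its lowest located minimum, in electronic energy at B3LYP-D3(BJ)/def2-TZVP//B3LYP-D3(BJ)/def2-SVP in the gas phase. Next to it goes a reaction energy of 2.6 kcal/mol between the reactant and the product, each at its lowest located minimum, in electronic energy at B3LYP-D3(BJ)/def2-TZVP//B3LYP-D3(BJ)/def2-SVP in the gas phase. From B3LYP-D3(BJ)/def2-SVP to B3LYP-D3(BJ)/def2-TZVP//B3LYP-D3(BJ)/def2-SVP the barrier, counted from the reactant at its lowest located minimum, moves by 1.0 kcal/mol: the two values count as about the same; both barriers are in electronic energy in the gas phase.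

The remaining level on our list is PBE0-D3(BJ)/def2-SVP. Its single point yields a 23.1 kcal/mol barrier above the reactant at its lowest located minimum, in electronic energy at PBE0-D3(BJ)/def2-SVP//B3LYP-D3(BJ)/def2-SVP in the gas phase. For the two ends we write down a reaction energy of 6.8 kcal/mol between the reactant and the product, each at its lowest located minimum, in electronic energy at PBE0-D3(BJ)/def2-SVP//B3LYP-D3(BJ)/def2-SVP in the gas phase. From B3LYP-D3(BJ)/def2-SVP to PBE0-D3(BJ)/def2-SVP//B3LYP-D3(BJ)/def2-SVP the barrier, counted from the reactant at its lowest located minimum, rises by 3.4 kcal/mol; both barriers are in electronic energy in the gas phase.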